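`Fc1ccc([C:2]#[N+:1][O-:6])cc1.C[C:4]#[CH:9]>>C[c:4]1[c:2](-c2ccc(F)cc2)[n:1][o:6][cH:9]1`

`Fc1ccc([C:2]#[N+:1][O-:6])cc1.Br[C:4]#[CH:9]>>Fc1ccc(-[c:2]2[n:1][o:6][cH:9][c:4]2Br)cc1`

The pair shown is made of two reactions of a single class: from left to right as drawn, a 1,3-dipolar cycloaddition of a nitrile oxide to an alkyne each time.

In the methyl member and the bromo member alike, the left-hand side holds the same nitrile oxide. Its C2 carries a fluorophenyl ring and a triple bond to N1, and N1 is bonded to O6, with a formal positive charge on N1 and a formal negative charge on O6. Beside it stands a terminal alkyne, with a triple bond between C4 and C9 and a hydrogen on C9. The right-hand side of each reaction is a single molecule built on a five-membered ring that runs C2, N1, O6, C9, C4 and back to C2. This molecule has two bonds that the left-hand side lacks: C2-C4 and O6-C9 are new. The triple bonds between C2 and N1 and between C4 and C9 are gone, and both atom pairs are now ring bonds. The formal charges on N1 and O6 are gone as well. The one group changed is the substituent on C4: a methyl group in the methyl member, a bromine atom in the bromo member. On each side of each reaction this group is bonded directly to C4, an atom whose bonds change.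

For both members the reaction energy is taken between the separate, relaxed molecules of the two sides, right-hand side less left-hand side; the four reaction energies are electronic energies, computed at B3LYP-D3(BJ)/def2-SVP; reactants and products keep their gas-phase structures, and the solvent model is applied to these in a single-point calculation; which member has the lower, that is the more negative, reaction energy is said only for differences above 1.0 kcal/mol. In the gas phase the reaction energy of the methyl member is -78.0 kcal/mol and that of the bromo member -82.7 kcal/mol: the bromo member is lower in reaction energy by 4.7 kcal/mol. The reaction energies in a conductor-like polarizable continuum model of acetonitrile are -76.3 kcal/mol (the methyl member) and -80.8 kcal/mol (the bromo member); the two differ by 4.5 kcal/mol, with the bromo member the lower. Run the bromo member's reaction forwards and the methyl member's backwards, on paper: the energy of that exchange is the bromo member's reaction energy less the methyl member's. From the gas phase to the conductor-like model of acetonitrile, +1.7 kcal/mol is the shift of the methyl member's reaction energy and +1.9 kcal/mol that of the bromo member's; the difference between the two changes by 0.2 kcal/mol, from -4.7 kcal/mol to -4.5 kcal/mol. In this class, where 101 pairs of 82 reactions are counted, this change of medium shifts a reaction energy by 2.1 kcal/mol and the difference within a pair by 0.4 kcal/mol, median sizes; in eight pairs out of ten the difference changes by at most 0.9 kcal/mol; for the 61 pairs that can be ranked in the gas phase, the ranking in the conductor-like model of acetonitrile is the same in 55, reversed in none and too close to call in 6; that count includes this pair. Looking ahead to the next pair of this class, take the difference in the conductor-like model of acetonitrile to be its value in the gas phase: within 0.9 kcal/mol of that value eight times out of ten; the ranking is kept in 55 of 61 ranked pairs; the 0.4 kcal/mol of a difference compares with 2.1 kcal/mol for a reaction energy on its own: at least double; the 0.9 kcal/mol reflects how the differences scatter, not how accurate the continuum model is. For this pair the rule is off by 0.2 kcal/mol, a miss within the 0.9 kcal/mol that covers eight pairs in ten; in the gas phase as in the conductor-like model of acetonitrile, the lower reaction energy belongs to the bromo member.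

How often such an estimate holds was counted on some computed cases of the class; for further cases it may hold less often.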